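How high is the barrier of the step `COC(=O)[C:2]1=[CH:3][CH:8]=[CH:1]C1.COC(=O)C[CH:7]=[O:4]>>COC(=O)C[C@H:7]1[C@:2]2(C(=O)OC)C[C@@H:1]([CH:8]=[CH:3]2)[O:4]1`, and which numbers can its one saddle point carry?

The ring of six reacting atoms runs through C2, C3, C8, C1, O4 and C7 and closes back to C2. The five-membered ring on the left carries the ester group on C2, which is doubly bonded to C3, and C8 is doubly bonded to C1; a methylene carbon links C1 and C2. The partner on the right is an aldehyde: C7 is doubly bonded to O4 and carries a methylene group with a second ester group. Two bonds form, C2-C7 and C1-O4. C2-C3 drops to a single bond, C8-C1 drops to a single bond, C7-O4 drops to a single bond, and C3-C8 rises to a double bond. In the product, C1 and C2 are bridgeheads, joined through the methylene carbon, through C8 and C3, and through O4 and C7. The step drawn here, read from left to right, is a hetero-Diels-Alder reaction of a diene with a heterodienophile. The transition state is endo, with the carbonyl group of the ester on C2 s-cis to the C2-C3 double bond.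

How high does this saddle point stand, and how does its number move with the kind of energy, the level and the medium?

As a convention, energies are given in electronic energy at ωB97M-V/def2-TZVP//B3LYP-D3(BJ)/def2-SVP in the gas phase and a barrier is counted from the separated molecules, unless something else is named. The calculation gives a 15.7 kcal/mol barrier at ωB97M-V/def2-TZVP//B3LYP-D3(BJ)/def2-SVP in the gas phase, in electronic energy, above the separated molecules.

Zero-point energy is the vibrational energy that molecules retain at their lowest vibrational level. This term leads to an 18.4 kcal/mol barrier at ωB97M-V/def2-TZVP//B3LYP-D3(BJ)/def2-SVP in the gas phase, in electronic energy with zero-point energy, above the separated molecules. Enthalpy is the next kind, with a 17.2 kcal/mol barrier at ωB97M-V/def2-TZVP//B3LYP-D3(BJ)/def2-SVP in the gas phase, in enthalpy, above the separated molecules. Free energy comes next, with a 33.7 kcal/mol barrier at ωB97M-V/def2-TZVP//B3LYP-D3(BJ)/def2-SVP in the gas phase, in free energy (harmonic, 1 atm), above the separated molecules. The treatment of the low modes is a further choice, and it gives a 33.7 kcal/mol barrier at ωB97M-V/def2-TZVP//B3LYP-D3(BJ)/def2-SVP in the gas phase, in free energy (low modes after Grimme, 1 atm), above the separated molecules. The standard state is the remaining choice of this kind, which brings a 31.8 kcal/mol barrier at ωB97M-V/def2-TZVP//B3LYP-D3(BJ)/def2-SVP in the gas phase, in free energy (harmonic, 1 M), above the separated molecules and a 31.8 kcal/mol barrier at ωB97M-V/def2-TZVP//B3LYP-D3(BJ)/def2-SVP in the gas phase, in free energy (low modes after Grimme, 1 M), above the separated molecules.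

What do other levels give for the same structures? On the geometries optimised at B3LYP-D3(BJ)/def2-SVP, the saddle point's and those of the minima on both sides, the barrier in electronic energy above the separated molecules in the gas phase comes to 11.3 kcal/mol at B3LYP-D3(BJ)/def2-SVP, 17.9 kcal/mol at B3LYP-D3(BJ)/def2-TZVP, 11.5 kcal/mol at M06-2X/6-31G(d), 14.2 kcal/mol at ωB97X-D/def2-SVP and 15.7 kcal/mol at ωB97M-V/def2-TZVP.

The medium is the last setting. For toluene, going from the gas phase to a conductor-like polarizable continuum model of toluene at B3LYP-D3(BJ)/def2-SVP, in electronic energy, raises the barrier, counted from the separated molecules, by 1.9 kcal/mol, and going from the gas phase to the SMD (solvation model based on density) continuum model of toluene at B3LYP-D3(BJ)/def2-SVP, in electronic energy, raises the barrier, counted from the separated molecules, by 3.2 kcal/mol. For acetonitrile, going from the gas phase to a conductor-like polarizable continuum model of acetonitrile at B3LYP-D3(BJ)/def2-SVP, in electronic energy, raises the barrier, counted from the separated molecules, by 3.3 kcal/mol, and going from the gas phase to the SMD (solvation model based on density) continuum model of acetonitrile at B3LYP-D3(BJ)/def2-SVP, in electronic energy, raises the barrier, counted from the separated molecules, by 4.0 kcal/mol.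

Where does the step lead? The step has a reaction energy of 1.8 kcal/mol at B3LYP-D3(BJ)/def2-SVP in the gas phase, in electronic energy, between the minima at the two ends of the path. The step shows a reaction energy of -4.0 kcal/mol at ωB97M-V/def2-TZVP//B3LYP-D3(BJ)/def2-SVP in the gas phase, in electronic energy, between the minima at the two ends of the path.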